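Notes on one swap. Start with what is drawn. `Br[c:2]1o[cH:4][cH:6][cH:5]1` is a ring of five atoms with one oxygen: C2 carries the bromine and sits next to that oxygen, C4 sits on the oxygen's other side and carries hydrogen, and C5 and C6 complete the ring. The partner is an aldehyde, `Clc1ccccc1[CH:8]=[O:9]`, with C8 double-bonded to O9 and joined directly to the aryl ring. The chlorine stands ortho to the ring carbon that holds C8. The other member swaps this partner for `N#Cc1cccc([CH:8]=[O:9])c1`, where the cyano group stands meta to that ring carbon. Neither group sits on a reacting atom; the aryl ring that carries each one is bonded to C8, an atom that gains a bond.

The reaction as drawn: `Br[c:2]1o[cH:4][cH:6][cH:5]1.Clc1ccccc1[CH:8]=[O:9]>>Clc1ccccc1[C@@H:8]1[C@H:4]2O[C@:2](Br)([CH:5]=[CH:6]2)[O:9]1`. C4-C8 forms and C2-O9 forms in the same step, C8-O9 drops to a single bond, and C6-C5 rises to a double bond. The bromine stays on C2, which now carries two oxygens.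

The forecaster reasoned that the cyano group would pull electron density out of the ring and leave C8 more electron-poor. That should strengthen the carbonyl's interaction with the furan ring and bring its barrier down. The forecaster judged that the meta position would keep the group clear of the reacting atoms. The chlorine was thought to withdraw less than a cyano group. It expected a twist of the aryl ring in the 2-chlorophenyl member, and that twist should cost part of the electronic benefit. The forecaster concluded that the 3-cyanophenyl member would have the lower barrier. It guessed a size for the gap as well.

Here the level is ωB97M-V/def2-TZVP//B3LYP-D3(BJ)/def2-SVP in the gas phase, energies are told in electronic energy and a barrier is measured from the separated molecules, save where something else is named. The blind forecast that the 3-cyanophenyl member would have the lower barrier does not hold: the barrier in electronic energy above the separated molecules at ωB97M-V/def2-TZVP//B3LYP-D3(BJ)/def2-SVP in the gas phase for the 3-cyanophenyl member, 23.3 kcal/mol, is higher than that for the 2-chlorophenyl member, 22.0 kcal/mol. On the size of the gap, the blind forecast of 2.0 kcal/mol for the gap by which the 3-cyanophenyl member would lie below the other, both barriers taken in electronic energy above the separated molecules at ωB97M-V/def2-TZVP//B3LYP-D3(BJ)/def2-SVP in the gas phase, came out 3.3 kcal/mol too large. Member to member, the barrier in electronic energy above the separated molecules at ωB97M-V/def2-TZVP//B3LYP-D3(BJ)/def2-SVP in the gas phase of the 3-cyanophenyl member lies 1.3 kcal/mol above that of the 2-chlorophenyl member.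

Now each transition state, where the reacting atoms form a ring of six atoms, endo. The swapped group hangs on C8. The next bond to ask about is C4-C8, then C2-O9. By bond order is meant the Wiberg bond order in the IAO basis, at B3LYP-D3(BJ)/def2-SVP. At the transition state of the 2-chlorophenyl member, C2-O9 is less advanced than C4-C8, and C4-C8 is further along than C2-O9 at the transition state of the 3-cyanophenyl member. The two members are about the same in the mean share of their change in bond order that the two forming bonds have made, the share of its change in bond order that C4-C8 has made, the share of its change in bond order that C2-O9 has made and the synchronicity, all at the transition state. The transition state is central in both members.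

At the product end of the path, the reaction energy in electronic energy between the separate, relaxed molecules of the two sides at ωB97M-V/def2-TZVP//B3LYP-D3(BJ)/def2-SVP in the gas phase for the 3-cyanophenyl member, 1.6 kcal/mol, is higher than that for the 2-chlorophenyl member, -0.4 kcal/mol. Last comes the second pair of barriers, and here the barrier in electronic energy above the separated molecules at B3LYP-D3(BJ)/def2-SVP in the gas phase for the 3-cyanophenyl member, 23.0 kcal/mol, is higher than that for the 2-chlorophenyl member, 21.6 kcal/mol.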